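Exam question: when the four-membered ring of `Fc1c(F)c(F)c([C@@H:5]2[CH2:1][C:4](c3ccccc3)=[N:2]2)c(F)c1F` opens, how do the path to the Z-imine and the path to the E-imine compare at their transition states and in their barriers?

Both paths start from the same ring and change the same bonds, and each goes by the name of the imine it ends in. The starting structure has a ring of four members. C4 carries the phenyl group and is double-bonded to N2. C1 is a methylene carbon between C4 and C5. C5 carries one hydrogen and the pentafluorophenyl group, and it is also joined to N2. The two drawn rings differ in the sense of the stereocentre at C5 alone: they are mirror images, and either enantiomer can take either path.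

The Z-imine path is `Fc1c(F)c(F)c([C@@H:5]2[CH2:1][C:4](c3ccccc3)=[N:2]2)c(F)c1F>>Fc1c(F)c(F)c(/[CH:5]=[N:2]\[C:4](c2ccccc2)=[CH2:1])c(F)c1F`. The E-imine path is `Fc1c(F)c(F)c([C@H:5]2[CH2:1][C:4](c3ccccc3)=[N:2]2)c(F)c1F>>Fc1c(F)c(F)c(/[CH:5]=[N:2]/[C:4](c2ccccc2)=[CH2:1])c(F)c1F`.

In each path C1-C5 breaks, C1-C4 rises to a double bond, N2-C5 rises to a double bond and C4-N2 drops to a single bond. The former ring atoms then form an open chain that runs from C1 through C4 and N2 to C5, with a methylene end at C1. Each product has the same atoms as the ring, so nothing is lost or taken up. The fork lies at the N2-C5 double bond. In the Z-imine `[CH2:1]=[C:4](/[N:2]=[CH:5]\c1c(F)c(F)c(F)c(F)c1F)c1ccccc1`, C4 and the pentafluorophenyl group stand on one side of it. In the E-imine `C=C(/N=C/c1c(F)c(F)c(F)c(F)c1F)c1ccccc1`, they stand on opposite sides.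

Three questions are open. How far has C1-C5 stretched at each transition state? How high is each barrier? And how do the charges at the two ends of the breaking bond compare between the paths?

Start with the geometry. Following the breaking bond up from the ring, the calculation finds a C1-C5 distance of 2.16 Å at the Z-imine transition state. For the other imine, the optimised structure has a C1-C5 distance of 2.12 Å at the E-imine transition state. Where do these saddle points lie between the ring and the open chain? The transition state is central in both paths.

Now the heights. Unless something else is named, an energy here is an electronic energy at ωB97M-V/def2-TZVP on geometries from B3LYP-D3(BJ)/def2-SVP in the gas phase, and a barrier is counted from the reactant at its lowest located minimum. For the two openings, going from the Z-imine path to the E-imine path lowers the barrier in electronic energy above the reactant at its lowest located minimum at ωB97M-V/def2-TZVP//B3LYP-D3(BJ)/def2-SVP in the gas phase by 6.5 kcal/mol, from 40.7 kcal/mol to 34.2 kcal/mol. On these barriers, the E-imine path is favoured over the Z-imine path, of the paths computed. Comparing each open chain with its ring, the reaction energy in electronic energy between the separate, relaxed molecules of the two sides at ωB97M-V/def2-TZVP//B3LYP-D3(BJ)/def2-SVP in the gas phase on the E-imine path, 1.0 kcal/mol, is lower than that on the Z-imine path, 2.7 kcal/mol.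

Where do the two transition states differ? The breaking bond comes up again, now with both structures side by side: C1-C5 at the Z-imine transition state, 2.16 Å, is longer than that bond at the E-imine transition state, 2.12 Å.

The charges are next. By bond order is meant the Wiberg bond order in the IAO basis, by charge the IAO charge, at B3LYP-D3(BJ)/def2-SVP. At the methylene end of the breaking bond, the charge on C1 at the Z-imine transition state, -0.34 e, and that at the E-imine transition state, -0.34 e, are about the same. The other end of that bond has 0.05 e on C5 at the Z-imine transition state, beside 0.03 e on C5 at the E-imine transition state.

One last pair of barriers completes the answer: the barrier in electronic energy above the reactant at its lowest located minimum at B3LYP-D3(BJ)/def2-SVP in the gas phase on the E-imine path, 29.9 kcal/mol, is lower than that on the Z-imine path, 35.8 kcal/mol.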